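Groups at the reacting atoms first, read off `Fc1ccc([C:7]#[N+:6][S-:9])cc1.C[C:8]#[C:2]Br>>C[c:8]1[s:9][n:6][c:7](-c2ccc(F)cc2)[c:2]1Br`: a para-fluorophenyl group sits on C7, a methyl group on C8 and a bromine atom on C2, while S9 carries no substituent and is bonded to N6 alone.

As drawn, from left to right, this step is a 1,3-dipolar cycloaddition of a nitrile sulfide to an alkyne.

Left side, two molecules. The nitrile sulfide `Fc1ccc([C:7]#[N+:6][S-:9])cc1` has a triple bond C7-N6, with a formal plus charge on N6 and a formal minus charge on S9. The alkyne `C[C:8]#[C:2]Br` has its triple bond between C2 and C8, one substituent at each end.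

Right side, one molecule: `C[c:8]1[s:9][n:6][c:7](-c2ccc(F)cc2)[c:2]1Br`, with a five-membered ring and no formal charges. Going round that ring: C8, S9, N6, C7, C2, and back to C8.

Two bonds are new, C7-C2 and S9-C8, and no sigma bond is gone. C7-N6 is a triple bond on the left and a double bond in the ring as drawn; the same goes for C2-C8. Note the orientation: the new C7-C2 bond joins the aryl-bearing carbon to the bromine-bearing carbon, and the new S9-C8 bond joins sulfur to the methyl-bearing carbon.

Both levels are run on one set of geometries, from B3LYP-D3(BJ)/def2-SVP; electronic energies in the gas phase are used throughout; by reaction energy is meant the difference between the separate, relaxed molecules of the two sides.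

For this step the calculation gives a reaction energy of -71.5 kcal/mol at B3LYP/def2-SVP and of -81.7 kcal/mol at B3LYP-D3(BJ)/def2-SVP; that is a shift of -10.2 kcal/mol.

For this class (396 counted steps), the same change of level shifts the reaction energy by -8.8 kcal/mol in the median, by -10.6 kcal/mol to -7.0 kcal/mol in eight of ten; this step is among those counted and lies inside that span.

With a further step of this class in hand, its reaction energy at B3LYP/def2-SVP less 8.8 kcal/mol stands for the one at B3LYP-D3(BJ)/def2-SVP, with a margin of 1.8 kcal/mol, as far as that span reaches from the median; what the margin covers is the shift's spread among the counted steps, not the error of either level.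

Applied to this step, the rule turns -71.5 kcal/mol into -80.3 kcal/mol (less 8.8 kcal/mol), against -81.7 kcal/mol at B3LYP-D3(BJ)/def2-SVP; 1.4 kcal/mol apart, inside the margin.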